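At the reactant end of the path, no bond has started to change, and the two partners are still separate molecules: `[N-:8]=[N+:3]=[O:9]` and `COC(=O)[C:6](NC(C)=O)=[CH2:2]`. The whole change as drawn is `[N-:8]=[N+:3]=[O:9].COC(=O)[C:6](NC(C)=O)=[CH2:2]>>COC(=O)[C@:6]1(NC(C)=O)[O:9][N:3]=[N:8][CH2:2]1`. The step drawn here, read from left to right, is a 1,3-dipolar cycloaddition of nitrous oxide to an alkene.

Nitrous oxide is a chain of three atoms. N3 stands in the middle and carries a formal positive charge, N8 at one end carries a formal negative charge, and O9 at the other end carries none. N3 is drawn with a double bond to each of its two neighbours. The alkene has two unlike ends. C2 is a methylene end: a carbon with two hydrogens, joined by its double bond to C6. C6 holds no hydrogen. It carries two groups on the one carbon: a methyl ester group, attached through its carbonyl carbon, and an acetamido group, attached through its nitrogen, which keeps its hydrogen. Every group on the alkene beyond those two hydrogens therefore stands on C6, and C2 bears none.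

Two bonds form in this step. O9 joins C6 in the new bond O9-C6, and N8 joins C2 in the new bond N8-C2. O9-N3 drops to a single bond, and C6-C2 drops to a single bond. N3 and N8 are joined by a double bond in the drawings on each side of the arrow. All atoms that were joined at the start stay joined, and the product carries no formal charges.

The product is a ring of five atoms, running from C6 to O9, N3, N8 and C2 and back to C6. Its one double bond lies between N3 and N8. C2 is now a ring methylene, attached to N8 and C6. C6 is now a ring carbon with four different neighbours: O9, C2, the ester carbon and the amide nitrogen. The product is drawn as one of its two mirror forms. The ester and acetamido groups pass through the step unchanged as drawn, still on C6.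

At the saddle point the reacting atoms form a ring of five atoms, and the ester carbonyl group is s-trans to the reacting C6-C2 double bond.

Counted from the complex of the two partners, the energies are electronic, at B3LYP-D3(BJ)/def2-SVP in the gas phase; how far a bond has come is measured by the share made of its change in Wiberg bond order from end to end of the path. This step's barrier is 26.0 kcal/mol and its reaction energy +2.7 kcal/mol. The saddle point has O9-C6 at 2.30 Å (bond order 0.20) and N8-C2 at 1.86 Å (bond order 0.53). There the two forming bonds have come 38% of their way on the mean; in its class, 71 steps computed alike, the median is 42% and eight of ten lie between 39% and 46%: this step lies at the lower edge of that span, within a point of its end. Up to a reaction energy of +0.9 kcal/mol, their median, these steps make up the half with the lower reaction energies, with saddle points at a median of 40%; the other half at 44%: in this class the bonds have come less far at the saddle points of the steps with the lower reaction energies; this step is of the half with the higher reaction energies. Beside two other classes computed alike, from the most downhill on, each with its median reaction energy and the median of how far the bonds have come at its saddle points: 120 steps of the kind a 1,3-dipolar cycloaddition of an azomethine imine to an alkene: -37.5 kcal/mol, 31%; 142 steps of the kind a loss of carbon dioxide from a beta-lactone ([2+2] cycloreversion to an alkene): -14.7 kcal/mol, 59%; this step's own class, 71 steps: +0.9 kcal/mol, 42%. Within 4 points of the median of this step's class: there lie eight of ten or more of its steps, and so much a next step of the class has to allow for; less far the lower that next step's reaction energy. On the same geometries the more reliable ωB97M-V/def2-TZVP gives this step a barrier of 31.7 kcal/mol and a reaction energy of -5.2 kcal/mol. In electronic energy the step is therefore downhill, not uphill. At ωB97M-V/def2-TZVP the median reaction energy for this step's class would be about -5 kcal/mol in place of +0.9 kcal/mol, so over half of the steps counted for it are downhill, not uphill.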